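Let us begin with the step as drawn: `CC[C:4]([CH:2]=[CH2:5])=[CH2:8].C=CC(=O)[CH:1]=[CH2:3]>>C=CC(=O)[C@@H:1]1[CH2:5][CH:2]=[C:4](CC)[CH2:8][CH2:3]1`. What sits on the reacting atoms? In the first molecule an ethyl group sits on C4, and C2 next to it carries one hydrogen, while C5 and C8 are methylene ends. In the second molecule a carbonyl group sits on C1, and the far side of that carbonyl carries a vinyl group that stays untouched as drawn, while C3 is a methylene end. As drawn, from left to right, this step is a Diels-Alder reaction. Which bonds change? C5-C1 and C8-C3 form; C5-C2, C4-C8 and C1-C3 each drop to a single bond; C2-C4 rises to a double bond. In the calculation the transition state is exo, and its reacting atoms form a ring of six atoms.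

Now for the open questions. How high is the barrier of this one saddle point? Which kind of energy do you quote, and from where do you count?

You need a convention: here the level is ωB97M-V/def2-TZVP//B3LYP-D3(BJ)/def2-SVP in the gas phase, energies are told in electronic energy and a barrier is measured from the separated molecules, save where something else is named. On that footing the calculation gives a barrier of 15.2 kcal/mol above the separated molecules, in electronic energy at ωB97M-V/def2-TZVP//B3LYP-D3(BJ)/def2-SVP in the gas phase.

Now walk through the kinds of energy. With zero-point energy included, the count stands at a barrier of 16.8 kcal/mol above the separated molecules, in electronic energy with zero-point energy at ωB97M-V/def2-TZVP//B3LYP-D3(BJ)/def2-SVP in the gas phase. Enthalpy comes next, with a barrier of 16.2 kcal/mol above the separated molecules, in enthalpy at ωB97M-V/def2-TZVP//B3LYP-D3(BJ)/def2-SVP in the gas phase.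

What is the free energy of activation? It is the gap between the transition state and its starting point at a given temperature and standard state, the quantity that enters the rate of a step.

With the harmonic treatment, the calculation arrives at a barrier of 28.7 kcal/mol above the separated molecules, in free energy (harmonic, 1 atm) at ωB97M-V/def2-TZVP//B3LYP-D3(BJ)/def2-SVP in the gas phase. And with the low modes treated after Grimme? Then you read a barrier of 29.9 kcal/mol above the separated molecules, in free energy (low modes after Grimme, 1 atm) at ωB97M-V/def2-TZVP//B3LYP-D3(BJ)/def2-SVP in the gas phase. What about the standard state? The harmonic treatment now stands at a barrier of 26.8 kcal/mol above the separated molecules, in free energy (harmonic, 1 M) at ωB97M-V/def2-TZVP//B3LYP-D3(BJ)/def2-SVP in the gas phase. The treatment after Grimme stands at a barrier of 28.0 kcal/mol above the separated molecules, in free energy (low modes after Grimme, 1 M) at ωB97M-V/def2-TZVP//B3LYP-D3(BJ)/def2-SVP in the gas phase.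

Up to here every count began at the separated molecules. Where else can you begin? The two partners can form a complex, and that minimum is a starting point of its own. Counted from there, the calculation has a barrier of 17.3 kcal/mol above the complex of the two partners, in electronic energy at ωB97M-V/def2-TZVP//B3LYP-D3(BJ)/def2-SVP in the gas phase. In free energy, the same zero yields a barrier of 20.8 kcal/mol above the complex of the two partners, in free energy (harmonic, 1 M) at ωB97M-V/def2-TZVP//B3LYP-D3(BJ)/def2-SVP in the gas phase. How far apart do the two zeros lie? Counted from the complex of the two partners the barrier in electronic energy at B3LYP-D3(BJ)/def2-SVP in the gas phase is 3.4 kcal/mol higher than counted from the separated molecules. One caution: in a basis of this size each partner borrows the other's basis functions once the two are close, which lowers the complex and the transition state by a few kcal/mol against the separated molecules (basis-set superposition).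

Where does the step lead? It leads to `C=CC(=O)[C@@H]1CC=C(CC)CC1`. The path ends with a -40.7 kcal/mol reaction energy between the minima at the two ends of the path, in electronic energy at ωB97M-V/def2-TZVP//B3LYP-D3(BJ)/def2-SVP in the gas phase. A second count gives a -38.6 kcal/mol reaction energy between the minima at the two ends of the path, in electronic energy at B3LYP-D3(BJ)/def2-SVP in the gas phase.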